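The step as drawn is `CC[C:8](CC(F)F)([CH2:1]C)[S@:9](C)=[O:3]>>CC/[C:8](CC(F)F)=[CH:1]\C.C[S:9][OH:3]`. Start with the carbon that carries the sulfur. C8 holds S9, an ethyl group, a difluoroethyl group and C1. C1 is the methylene carbon of a second ethyl group, and H1 is one of the hydrogens on it. S9 carries a methyl group and O3. Tracing the drawing from one end, O3 is bonded to S9, S9 to C8, C8 to C1 and C1 to H1.

Reading across the arrow, H1-O3 forms, H1-C1 breaks and C8-S9 breaks. C1-C8 rises to a double bond in the alkene `C/C=C(\CC)CC(F)F`, S9-O3 drops to a single bond, and the sulfur ends up in the small product `CSO`.

As drawn, from left to right, this step is a sulfoxide syn elimination.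

Before I plan around a figure for this step, I want to know what that figure is attached to. How high is the barrier, and what does the reaction energy come to? How far do those two figures differ from one level of theory to another on the same structures?

The saddle point and the minima on both sides were optimised at B3LYP-D3(BJ)/def2-SVP, and every other level here is a single-point energy on those geometries. The level is B3LYP-D3(BJ)/def2-SVP in the gas phase, the energies are given in electronic energy and a barrier is counted from the reactant at its lowest located minimum, unless something else is named.

Starting from the level that produced the structures, the calculation gives a barrier of 21.5 kcal/mol in electronic energy above the reactant at its lowest located minimum at B3LYP-D3(BJ)/def2-SVP in the gas phase. Across the whole step, the two sides are separated by a reaction energy that comes to 10.0 kcal/mol in electronic energy between the separate, relaxed molecules of the two sides at B3LYP-D3(BJ)/def2-SVP in the gas phase.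

For the climb to the saddle point, the computed figure from the next single point is a barrier of 23.2 kcal/mol in electronic energy above the reactant at its lowest located minimum at B3LYP/6-31G(d)//B3LYP-D3(BJ)/def2-SVP in the gas phase. Across the step, the same single points yield a reaction energy that comes to 1.4 kcal/mol in electronic energy between the separate, relaxed molecules of the two sides at B3LYP/6-31G(d)//B3LYP-D3(BJ)/def2-SVP in the gas phase. What does that do to the barrier I started with? Set against B3LYP-D3(BJ)/def2-SVP, B3LYP/6-31G(d)//B3LYP-D3(BJ)/def2-SVP raises the barrier, counted from the reactant at its lowest located minimum, by 1.7 kcal/mol; both barriers are in electronic energy in the gas phase.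

One set of single points remains. On the same structures, the saddle point comes out with a barrier of 32.3 kcal/mol in electronic energy above the reactant at its lowest located minimum at ωB97X-D/def2-TZVP//B3LYP-D3(BJ)/def2-SVP in the gas phase. For the two sides of the step, this calculation has a reaction energy that comes to 13.7 kcal/mol in electronic energy between the separate, relaxed molecules of the two sides at ωB97X-D/def2-TZVP//B3LYP-D3(BJ)/def2-SVP in the gas phase. And the barrier I started with? Set against B3LYP-D3(BJ)/def2-SVP, ωB97X-D/def2-TZVP//B3LYP-D3(BJ)/def2-SVP raises the barrier, counted from the reactant at its lowest located minimum, by 10.8 kcal/mol; both barriers are in electronic energy in the gas phase.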